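The two partners are `N[C:5](O)=[O:8]` and `[H]/N=[C:3](\C)[NH2:4]`. In the first, C5 is a carbonyl carbon: it carries an amino group and a hydroxyl group and is double-bonded to O8. In the second, C3 bears a methyl group, an imine nitrogen with its hydrogen, and the amino nitrogen N4.

What has to change to reach `[H]/N=[C:3](\C)[O:8][C:5](N)(O)[NH2:4]`? N4-C5 forms and C3-O8 forms, while C3-N4 breaks. C5-O8 drops to a single bond. The amino group thus passes from C3 to C5, and O8 takes its place on C3, so that O8 bridges the two carbons in the product.

How are these atoms arranged at the saddle point? C3, N4, C5 and O8 are the reacting atoms, and there they form a ring of four atoms. The saddle point and the minima on both sides of it were optimised at B3LYP-D3(BJ)/def2-SVP in the gas phase; the other levels are single points on those structures.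

How high is the barrier, and how does its value differ between the levels applied to the same structures? A convention comes before any value: unless something else is named, an energy here is an electronic energy at B3LYP-D3(BJ)/def2-SVP in the gas phase, and a barrier is counted from the separated molecules.

At the geometry's own level the calculation finds a 54.9 kcal/mol barrier in electronic energy above the separated molecules at B3LYP-D3(BJ)/def2-SVP in the gas phase.

What comes of the same step without the added term in the name of the level? The single points yield a 60.2 kcal/mol barrier in electronic energy above the separated molecules at B3LYP/def2-SVP//B3LYP-D3(BJ)/def2-SVP in the gas phase.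

And with the remaining level? Here the result is a 55.4 kcal/mol barrier in electronic energy above the separated molecules at ωB97M-V/def2-TZVP//B3LYP-D3(BJ)/def2-SVP in the gas phase.

How large are the shifts, taken in the same order? Set against B3LYP-D3(BJ)/def2-SVP, B3LYP/def2-SVP//B3LYP-D3(BJ)/def2-SVP raises the barrier, counted from the separated molecules, by 5.4 kcal/mol, both in electronic energy in the gas phase.

Set against B3LYP-D3(BJ)/def2-SVP, ωB97M-V/def2-TZVP//B3LYP-D3(BJ)/def2-SVP moves the barrier, counted from the separated molecules, by 0.5 kcal/mol, which counts as about the same, both in electronic energy in the gas phase.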